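I start with what sits where. In the ketene `O=[C:7]=[C:6](Cl)Cl`, C6 carries two chlorine atoms and C7 carries the oxygen. In the alkyne `CN(C)C(=O)[C:2]#[CH:8]`, C2 carries the dimethylamide group and C8, at the other end of the triple bond, carries a hydrogen. Written as one line, the step is `O=[C:7]=[C:6](Cl)Cl.CN(C)C(=O)[C:2]#[CH:8]>>CN(C)C(=O)[C:2]1=[CH:8][C:6](Cl)(Cl)[C:7]1=O`.

Reading the two sides against each other, I pair up the atoms: C6 ends up on C8, and C7 ends up on C2. Two bonds form, C6-C8 and C7-C2. C6-C7, drawn double in the ketene, drops to a single bond. C2-C8, drawn triple in the alkyne, is drawn double in the product. Both chlorines stay on C6, the oxygen stays on C7 as a ketone, and the dimethylamide group stays on C2. The product has a four-membered ring made of C2, C8, C6 and C7. The step drawn here, read from left to right, is a [2+2] cycloaddition of a ketene with an alkyne to a cyclobutenone.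

The saddle point and the minima on both sides were optimised at B3LYP-D3(BJ)/def2-SVP, and I take those geometries as they stand. Every other level here is a single point on them. That leaves me with plain questions. How high is the barrier to bringing these two molecules through that saddle point? How much does the figure differ from one level to the next? When I read a barrier, I look for its level straight away, and this case lets me see several levels side by side for one saddle point. What follows is electronic energy at B3LYP-D3(BJ)/def2-SVP in the gas phase, with each barrier counted from the separated molecules, wherever nothing else is named.

Three other levels come next. Two of them differ from the geometry's own level in basis set alone, and the third differs in functional and basis set. I take the shifts one level at a time. Going from B3LYP-D3(BJ)/def2-SVP to B3LYP-D3(BJ)/6-31G(d)//B3LYP-D3(BJ)/def2-SVP, in electronic energy in the gas phase, lowers the barrier, counted from the separated molecules, by 1.2 kcal/mol. With another change of basis set, going from B3LYP-D3(BJ)/def2-SVP to B3LYP-D3(BJ)/def2-TZVP//B3LYP-D3(BJ)/def2-SVP, in electronic energy in the gas phase, raises the barrier, counted from the separated molecules, by 3.4 kcal/mol. Now the level that differs in both: going from B3LYP-D3(BJ)/def2-SVP to ωB97X-D/6-311+G(d,p)//B3LYP-D3(BJ)/def2-SVP, in electronic energy in the gas phase, raises the barrier, counted from the separated molecules, by 5.8 kcal/mol.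

With the shifts in hand, I turn to the barriers themselves, the geometry's own level leading and the other three in the same order as before. Level after level on the same structures (the saddle point and the minima on both sides, from B3LYP-D3(BJ)/def2-SVP), the barrier in electronic energy above the separated molecules in the gas phase reads 13.7 kcal/mol at B3LYP-D3(BJ)/def2-SVP, 12.5 kcal/mol at B3LYP-D3(BJ)/6-31G(d), 17.1 kcal/mol at B3LYP-D3(BJ)/def2-TZVP and 19.5 kcal/mol at ωB97X-D/6-311+G(d,p).

One more question is left for anyone planning a synthesis: how much energy lies between the two sides of the drawing? The reaction energy has its own entry at each level, taken in the same order. Computed, the step has a -58.2 kcal/mol reaction energy between the separate, relaxed molecules of the two sides, in electronic energy at B3LYP-D3(BJ)/def2-SVP in the gas phase. Next stands a -60.3 kcal/mol reaction energy between the separate, relaxed molecules of the two sides, in electronic energy at B3LYP-D3(BJ)/6-31G(d)//B3LYP-D3(BJ)/def2-SVP in the gas phase. After that comes a -50.4 kcal/mol reaction energy between the separate, relaxed molecules of the two sides, in electronic energy at B3LYP-D3(BJ)/def2-TZVP//B3LYP-D3(BJ)/def2-SVP in the gas phase. The list closes with a -58.3 kcal/mol reaction energy between the separate, relaxed molecules of the two sides, in electronic energy at ωB97X-D/6-311+G(d,p)//B3LYP-D3(BJ)/def2-SVP in the gas phase.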